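`C[S:1]Cc1ccc(Cl)cc1.COC(=O)[CH2:7][Br:6]`

I have to form S1-C7 and break C7-Br6 in `C[S:1]Cc1ccc(Cl)cc1.COC(=O)[CH2:7][Br:6]>>COC(=O)[CH2:7][S@+:1](C)Cc1ccc(Cl)cc1.[Br-:6]`. The step drawn here, read from left to right, is a bimolecular alkylation of a sulfide by an alkyl halide to a sulfonium salt. S1 carries a methyl group and a benzyl group with chlorine on its ring. C7 stands between the ester group and Br6. In the product S1 has three carbon neighbours and a formal positive charge, and Br6 has left as bromide.

One saddle point joins these two sides. How high is it? I can quote its barrier in several kinds of energy. How far does each kind move the number? From where do I count: the separated molecules, or the complex they form? I fix the convention before I touch a number. The level is ωB97M-V/def2-TZVP//B3LYP-D3(BJ)/ma-def2-SVP (with p functions on hydrogen) in a conductor-like polarizable continuum model of acetonitrile and the energies are given in electronic energy, unless something else is named; a barrier is counted from the separated molecules; the geometries were optimised in that medium too.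

I begin with the bare electronic energy. The step has a barrier in electronic energy above the separated molecules at ωB97M-V/def2-TZVP//B3LYP-D3(BJ)/ma-def2-SVP (with p functions on hydrogen) in a conductor-like polarizable continuum model of acetonitrile that comes to 15.3 kcal/mol. Now I work through the kinds one at a time. Zero-point energy is the next term. With it included, I write down a barrier in electronic energy with zero-point energy above the separated molecules at ωB97M-V/def2-TZVP//B3LYP-D3(BJ)/ma-def2-SVP (with p functions on hydrogen) in a conductor-like polarizable continuum model of acetonitrile that comes to 15.6 kcal/mol. The calculation gives a barrier in enthalpy above the separated molecules at ωB97M-V/def2-TZVP//B3LYP-D3(BJ)/ma-def2-SVP (with p functions on hydrogen) in a conductor-like polarizable continuum model of acetonitrile that comes to 15.8 kcal/mol.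

The next quantity is the one that enters the rate constant: the work it takes to bring the starting state up to the saddle point at constant temperature and pressure. I note a barrier in free energy (harmonic, 1 atm) above the separated molecules at ωB97M-V/def2-TZVP//B3LYP-D3(BJ)/ma-def2-SVP (with p functions on hydrogen) in a conductor-like polarizable continuum model of acetonitrile that comes to 27.8 kcal/mol. The low modes get their own treatment. That brings a barrier in free energy (low modes after Grimme, 1 atm) above the separated molecules at ωB97M-V/def2-TZVP//B3LYP-D3(BJ)/ma-def2-SVP (with p functions on hydrogen) in a conductor-like polarizable continuum model of acetonitrile that comes to 29.2 kcal/mol. The standard state is the last choice on this ladder. For the harmonic modes I now have a barrier in free energy (harmonic, 1 M) above the separated molecules at ωB97M-V/def2-TZVP//B3LYP-D3(BJ)/ma-def2-SVP (with p functions on hydrogen) in a conductor-like polarizable continuum model of acetonitrile that comes to 25.9 kcal/mol. For the treated low modes I have a barrier in free energy (low modes after Grimme, 1 M) above the separated molecules at ωB97M-V/def2-TZVP//B3LYP-D3(BJ)/ma-def2-SVP (with p functions on hydrogen) in a conductor-like polarizable continuum model of acetonitrile that comes to 27.3 kcal/mol.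

Every number so far starts from the separated molecules. I keep the saddle point and change the starting point. The two partners can form a complex ahead of the saddle point. From there the step has a barrier in electronic energy above the complex of the two partners at ωB97M-V/def2-TZVP//B3LYP-D3(BJ)/ma-def2-SVP (with p functions on hydrogen) in a conductor-like polarizable continuum model of acetonitrile that comes to 19.7 kcal/mol. The same complex also gives a barrier in free energy (harmonic, 1 M) above the complex of the two partners at ωB97M-V/def2-TZVP//B3LYP-D3(BJ)/ma-def2-SVP (with p functions on hydrogen) in a conductor-like polarizable continuum model of acetonitrile that comes to 21.2 kcal/mol.

How far apart do the two starting points lie? Counted from the complex of the two partners the barrier in electronic energy at B3LYP-D3(BJ)/ma-def2-SVP (with p functions on hydrogen) in a conductor-like polarizable continuum model of acetonitrile is 5.4 kcal/mol higher than counted from the separated molecules. Keep basis-set superposition in mind: with a double-zeta basis, partners that sit close use each other's basis functions, so the complex and the saddle point both come out a few kcal/mol too low relative to the separated molecules.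

That leaves the other end of the path, with the sulfonium salt and bromide. The step has a -5.1 kcal/mol reaction energy in electronic energy between the minima at the two ends of the path at ωB97M-V/def2-TZVP//B3LYP-D3(BJ)/ma-def2-SVP (with p functions on hydrogen) in a conductor-like polarizable continuum model of acetonitrile. The geometry level gives a -5.4 kcal/mol reaction energy in electronic energy between the minima at the two ends of the path at B3LYP-D3(BJ)/ma-def2-SVP (with p functions on hydrogen) in a conductor-like polarizable continuum model of acetonitrile.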